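The bonds that have to be broken in `C[Se][C@H]1C[C@@H:9]2[CH:7]=[N:6][C@@:8]1(c1ccccc1)[N:3]=[N:2]2>>C[Se][C@H]1C[CH:9]=[CH:7][N:6]=[C:8]1c1ccccc1.[N:2]#[N:3]` are C8-N3 and N2-C9, and no new bond joins atoms that were apart in the reactant. As drawn, from left to right, this step is a retro-Diels-Alder loss of dinitrogen from the bicyclic adduct of an azine and an alkene. The reactant `C[Se][C@H]1C[C@@H:9]2[CH:7]=[N:6][C@@:8]1(c1ccccc1)[N:3]=[N:2]2` is a bicyclic framework with C8 and C9 as its bridgeheads. Three two-atom bridges link them. The first is N3 and N2, joined by a nitrogen-nitrogen double bond, with N3 on C8 and N2 on C9. The second is N6 and C7, joined by a carbon-nitrogen double bond, with N6 on C8 and C7 on C9. The third is a saturated pair of carbons: a methine carbon bearing the methylselanyl group on the C8 side and a methylene carbon on the C9 side. Each of the three rings of the framework is six-membered.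

C8 carries no hydrogen: its four neighbours are N3, N6, a carbon of the phenyl group and the methine carbon. C9 carries one hydrogen, and its other neighbours are N2, C7 and the methylene carbon. The phenyl group therefore stands on a reacting atom itself, while the methylselanyl group stands on the carbon next to C8. C7 carries one hydrogen, and N6 carries none.

Breaking C8-N3 and N2-C9 sets the nitrogen bridge free as `[N:2]#[N:3]` and leaves the monocyclic product `C[Se][C@H]1C[CH:9]=[CH:7][N:6]=[C:8]1c1ccccc1`. Its six-membered ring is made up of C8, N6, C7, C9, the methylene carbon and the methine carbon. The drawn bonds of that ring are rearranged in the same step. C8-N6 rises to a double bond, and the phenyl group ends up on the carbon of this new carbon-nitrogen double bond. C9-C7 rises to a double bond, and C7-N6 drops to a single bond. N3-N2 becomes the triple bond of dinitrogen. The ring of the product thus holds the chain C8, N6, C7, C9 with a double bond at each end and a single bond in the middle. C8 and C9 each go from four neighbours to three. The methine and methylene carbons stay saturated, the selenium atom keeps its two carbon neighbours, and no hydrogen changes its place. One molecule gives two, and the two products hold every atom of the reactant.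

Counted from the minimum at the reactant end of the path, the energies are electronic, at B3LYP-D3(BJ)/def2-SVP in the gas phase; how far a bond has come is measured by the share made of its change in Wiberg bond order from end to end of the path. 8.8 kcal/mol is the barrier, -35.7 kcal/mol the reaction energy. The saddle point in numbers: C8-N3 1.82 Å (bond order 0.57) and N2-C9 1.78 Å (bond order 0.61). 36%: so far, on the mean, the two breaking bonds have come at the saddle point; over 376 steps of the class, computed alike, the median is 39%, and the middle eight tenths run from 36% to 42%: this step lies at the lower edge of that span, within a point of its end. Cut in two at their median reaction energy, -35.3 kcal/mol, these steps stand so: the more downhill half has its saddle points at a median of 38%, the other half at 39%: within a point of each other: in this class the two halves do not part; this step is of the more downhill half. Beside two other classes computed alike, from the most downhill on, each with its median reaction energy and the median of how far the bonds have come at its saddle points: this step's own class, 376 steps: -35.3 kcal/mol, 39%; 72 steps of the kind a 1,3-dipolar cycloaddition of a nitrile oxide to a carbonyl group: -27.9 kcal/mol, 30%; 36 steps of the kind a [2+2] cycloreversion of a beta-lactam to an alkene and an isocyanate: +13.8 kcal/mol, 66%. On a next step of this step's class allow for 3 points to either side of the class's median: eight of ten or more of its steps lie within that.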